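In `C[N+:4](=[CH2:3])[C-:9](C#N)[C:2](C)=[O:7]>>C[N:4]1[CH2:3][O:7][C:2](C)=[C:9]1C#N`, N4 carries a methyl group, C2 carries a methyl group, and C9 carries a cyano group. The step drawn here, read from left to right, is a ring closure of an acyl azomethine ylide to a 4-oxazoline. The reactant is an open chain with two formal charges: N4 is positive and double-bonded to the methylene carbon C3, while C9 is negative and bonded to N4 and to the carbonyl carbon C2, whose oxygen is O7. The product is a neutral five-membered ring running through N4, C3, O7, C2 and C9 in that sequence. The new bond is C3-O7, which joins the methylene end of the reactant to its carbonyl oxygen. No pair of atoms loses its bond outright. N4-C3 drops to a single bond, C2-O7 drops to a single bond, and C9-C2 rises to a double bond. The energies are electronic, in the gas phase; by reaction energy is meant the difference between the reactant and the product, each at its lowest located minimum; the geometries come from B3LYP-D3(BJ)/def2-SVP and stay the same at both levels. For this step the calculation gives a reaction energy of -8.0 kcal/mol at M06-2X/def2-TZVP and of -9.5 kcal/mol at ωB97M-V/def2-TZVP; that is a shift of -1.5 kcal/mol. In this class, with 55 steps counted, shifts run from -1.5 kcal/mol to -0.7 kcal/mol in eight cases of ten, with a median of -1.2 kcal/mol; among those counted, this step lies at the lower end of that span. For a further step in this class, the reaction energy at ωB97M-V/def2-TZVP is estimated as the one at M06-2X/def2-TZVP less 1.2 kcal/mol; 0.5 kcal/mol is the margin (how far that span reaches from its median); the margin is on the shift between the two levels alone, not on how accurate either level is. This step by the rule: -8.0 kcal/mol less 1.2 kcal/mol comes to -9.2 kcal/mol; at ωB97M-V/def2-TZVP the calculation gives -9.5 kcal/mol; the two values lie 0.3 kcal/mol apart, inside the margin; taken over unchanged, the value at M06-2X/def2-TZVP would lie 1.5 kcal/mol from the one at ωB97M-V/def2-TZVP.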